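`CC(=O)c1ccc([C@:8]2(C)[CH2:2][C:5](=O)[O:6]2)cc1>>CC(=O)c1ccc([C:8](C)=[CH2:2])cc1.O=[C:5]=[O:6]`

`CCC[C@@:8]1(C)[CH2:2][C:5](=O)[O:6]1>>CCC[C:8](C)=[CH2:2].O=[C:5]=[O:6]`

Read from left to right, both reactions drawn here are of one class: each is a loss of carbon dioxide from a beta-lactone ([2+2] cycloreversion to an alkene).

The single change between the two structures is the group on C8: a 4-acetylphenyl group in the 4-acetylphenyl member, a propyl group in the propyl member. Each reactant is a beta-lactone, a ring of four atoms. The ring runs from C8 to the methylene carbon C2, on to the carbonyl carbon C5, then to the ring oxygen O6, which is bonded back to C8. C5 also carries the exocyclic carbonyl oxygen. C8 is a quaternary stereocentre whose four neighbours are C2, O6, a methyl group and the group that varies. That group therefore stands directly on a reacting atom. In the 4-acetylphenyl member it is joined to C8 through a carbon of a benzene ring, and its acetyl group stands para to that carbon, further off from the reacting atoms. In the propyl member it is joined to C8 through the end carbon of a straight chain of three carbons. The bond changes are shared by both members: C2-C5 breaks and C8-O6 breaks. C2-C8 rises to a double bond, and O6-C5 rises to a double bond. The products are carbon dioxide, built from C5, O6 and the exocyclic oxygen, and an alkene with a methylene end at C2, whose C8 keeps the methyl group and the group that varies.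

Gaps of 1.0 kcal/mol or less are left uncalled; the numbers compared are electronic energies at B3LYP-D3(BJ)/def2-SVP; the geometries come from the gas phase for both media; the zero of both barriers is the reactant at its lowest located minimum.

In the gas phase the barrier is 32.6 kcal/mol for the 4-acetylphenyl member and 33.5 kcal/mol for the propyl member: the two lie 0.9 kcal/mol apart, too close to call.

The 4-acetylphenyl member comes to a barrier of 27.3 kcal/mol in a conductor-like polarizable continuum model of acetonitrile, the propyl member to one of 28.9 kcal/mol: the two lie 1.6 kcal/mol apart, and the 4-acetylphenyl member has the lower barrier.

Set against the gas phase, the conductor-like model of acetonitrile moves the 4-acetylphenyl member's barrier by -5.3 kcal/mol and the propyl member's by -4.6 kcal/mol; the gap, the propyl member's barrier less the 4-acetylphenyl member's, goes from +0.9 kcal/mol to +1.6 kcal/mol: a move of 0.7 kcal/mol.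

Across 196 counted pairs of 106 reactions in this class, the sizes of the moves have these medians: 4.3 kcal/mol for a barrier, 1.4 kcal/mol for a gap; for eight of ten gaps the move is 3.1 kcal/mol or less; the order that is called in the gas phase, in 151 pairs, stands in the conductor-like model of acetonitrile in 140, is turned round in none and is too close to call in 11; the count takes in this pair too.

With a further pair of the class in view, the gap in the conductor-like model of acetonitrile is usually found within 3.1 kcal/mol of the gap in the gas phase; a barrier by itself moves by 4.3 kcal/mol in the median, at least twice as far as a gap (1.4 kcal/mol); these numbers leave aside how near the continuum model comes to the truth.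

This pair's gap moves by 0.7 kcal/mol, within the allowance of 3.1 kcal/mol; the order of the two is too close to call in the gas phase and called in the conductor-like model of acetonitrile, with the 4-acetylphenyl member the lower.

How often such an estimate holds was counted on some computed cases of the class; for further cases it may hold less often.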